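`Cc1ccc([C:8]2=[CH:1][CH2:6]C[CH2:9]2)cc1`

What does exchanging the 4-methylphenyl group on C8 for a trifluoromethyl group do to the barrier for losing dihydrogen from a five-membered carbon ring, and to the transition state of that step?

The 4-methylphenyl group in `Cc1ccc([C:8]2=[CH:1][CH2:6]C[CH2:9]2)cc1` and the trifluoromethyl group in `FC(F)(F)[C:8]1=[CH:1][CH2:6]C[CH2:9]1` sit on C8, the ring carbon double-bonded to C1. C8 carries neither departing hydrogen, but it stands next to C9, which loses H9, and C1 links it to C6, which loses H6. H6-H9 forms, while H6-C6 and C9-H9 break. C1-C8 drops to a single bond, and C6-C1 and C8-C9 rise to double bonds, giving `Cc1ccc(C2=CCC=C2)cc1` and `FC(F)(F)C1=CCC=C1`. The group therefore sits on an atom that changes its ring bonds.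

From the structures one would expect a cyclic transition state in which the ring already has diene character, and anything that stabilises the diene should lower the barrier. The forecaster reasoned that the 4-methylphenyl group would extend the conjugation of the forming diene. It reasoned that the trifluoromethyl group could not conjugate with that diene and would only withdraw density from C8. The forecaster concluded that the 4-methylphenyl member would have the lower barrier, and it expected a clear margin between the two.

Unless something else is named, an energy here is an electronic energy at ωB97M-V/def2-TZVP on geometries from B3LYP-D3(BJ)/def2-SVP in the gas phase, and a barrier is counted from the reactant at its lowest located minimum. The blind forecast that the 4-methylphenyl member would have the lower barrier holds: the barrier in electronic energy above the reactant at its lowest located minimum at ωB97M-V/def2-TZVP//B3LYP-D3(BJ)/def2-SVP in the gas phase for the 4-methylphenyl member, 64.5 kcal/mol, is lower than that for the trifluoromethyl member, 65.7 kcal/mol. On the size of the gap, the blind forecast of 2.5 kcal/mol for the gap by which the 4-methylphenyl member would lie below the other, both barriers taken in electronic energy above the reactant at its lowest located minimum at ωB97M-V/def2-TZVP//B3LYP-D3(BJ)/def2-SVP in the gas phase, came out 1.3 kcal/mol too large, which counts as a hit. Stated from one member to the other, the barrier in electronic energy above the reactant at its lowest located minimum at ωB97M-V/def2-TZVP//B3LYP-D3(BJ)/def2-SVP in the gas phase of the 4-methylphenyl member lies 1.2 kcal/mol below that of the trifluoromethyl member.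

The transition states come next. The bonds to ask about are the two that break: C9-H9 beside the group's carbon, and H6-C6 on the far side of C1. The bond orders are of Wiberg's kind, in the IAO basis, at B3LYP-D3(BJ)/def2-SVP. H6-C6 at the transition state of the 4-methylphenyl member, 1.59 Å, and C9-H9, 1.56 Å, are about the same, and H6-C6 and C9-H9 are about equally far along at the transition state of the 4-methylphenyl member. H6-C6 at the transition state of the trifluoromethyl member, 1.59 Å, and C9-H9, 1.57 Å, are about the same, and H6-C6 and C9-H9 are about equally far along at the transition state of the trifluoromethyl member.

Setting the members side by side, with H6-H9 included, the two members are about the same in the H6-H9 distance, the H6-C6 distance, the C9-H9 distance, the share of its change in bond order that H6-H9 has made, the share of its change in bond order that H6-C6 has made and the share of its change in bond order that C9-H9 has made, all at the transition state. As for the position along the path, the transition state is central in both members.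

The step ends at the diene and dihydrogen, where the reaction energy in electronic energy between the separate, relaxed molecules of the two sides at ωB97M-V/def2-TZVP//B3LYP-D3(BJ)/def2-SVP in the gas phase for the trifluoromethyl member, 33.5 kcal/mol, and that for the 4-methylphenyl member, 33.0 kcal/mol, are about the same. A second pair of barriers completes the answer: the barrier in electronic energy above the reactant at its lowest located minimum at B3LYP-D3(BJ)/def2-SVP in the gas phase for the 4-methylphenyl member, 61.1 kcal/mol, is lower than that for the trifluoromethyl member, 62.2 kcal/mol.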